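What happens to the bonds when these two small molecules join, and how high is the climb?

Start with the ring of five atoms in which the bonds change: in `[CH:1]#[N+:8][O-:5].[CH2:6]=[O:2]>>[CH:1]1=[N:8][O:5][CH2:6][O:2]1` it runs C1, N8, O5, C6, O2 and back to C1. Partner A is `[CH:1]#[N+:8][O-:5]`, which bears C1, O5 and N8, and partner B is `[CH2:6]=[O:2]`, which bears O2 and C6. The step drawn here, read from left to right, is a 1,3-dipolar cycloaddition of a nitrile oxide to a carbonyl group.

Now read the drawing bond by bond. Two new bonds form, C1-O2 and O5-C6, and each joins one partner to the other. C1-N8 is drawn triple on the left and double on the right, and O2-C6 is drawn double on the left and single on the right. C1 carries one hydrogen, C6 carries two, and no other group sits on the reacting atoms. That leaves several open questions, and we can take them one at a time.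

How long are the two new bonds at the transition state? The optimised structure has C1-O2 at 1.96 Å and O5-C6 at 2.12 Å at the transition state. One convention comes next: the bond orders are of Wiberg's kind, in the IAO basis and the charges are IAO charges, at B3LYP-D3(BJ)/def2-SVP. Which of the two new bonds has come further? C1-O2 has made 30% of its change in bond order at the transition state, and O5-C6 has made 32% of its change in bond order. At the transition state, O5-C6 and C1-O2 are about equally far along. And the three bonds that link atoms within each partner? The saddle point shows a C1-N8 bond order of 2.20 at the transition state, an O2-C6 bond order of 1.60 and an N8-O5 bond order of 1.35.

Where between the two ends of the path does the saddle point lie? The saddle point is early, and the path runs in one stage. Which partner gives electrons on the way there? Partner A has given up 0.07 e of charge at the transition state, and partner B has taken up 0.07 e of charge at the transition state.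

Now the energies. Barriers are counted from the complex of the two partners; unless something else is named they are given in electronic energy, in the gas phase, at M06-2X/def2-TZVP//B3LYP-D3(BJ)/def2-SVP. What does it cost to bend each partner into its shape at the saddle point? The electronic distortion energy of partner B at B3LYP-D3(BJ)/def2-SVP in the gas phase, 4.1 kcal/mol, is smaller than that of partner A, 24.6 kcal/mol. The bent partners meet with an electronic interaction energy of -17.1 kcal/mol between the two distorted partners at the transition state at B3LYP-D3(BJ)/def2-SVP in the gas phase.

How high is the step itself? The calculation finds a barrier in electronic energy above the complex of the two partners at M06-2X/def2-TZVP//B3LYP-D3(BJ)/def2-SVP in the gas phase that comes to 19.9 kcal/mol. And where does the step end? The path closes with a reaction energy in electronic energy between the minima at the two ends of the path at M06-2X/def2-TZVP//B3LYP-D3(BJ)/def2-SVP in the gas phase that comes to -37.2 kcal/mol.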